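Notes to self on the chloro-diene plus chloro-enal cycloaddition. What the forecaster could see: the two drawn reactants, the drawn product, the list of bonds that change, and the method. What it could not see: any energy, any length, any bond order.

The whole step with its labels is `Cl[C:4]1=[CH:9][CH:5]=[CH:6]C1.O=C[C:1](Cl)=[CH2:7]>>O=C[C@:1]1(Cl)[C@H:6]2C[C@:4](Cl)([CH:9]=[CH:5]2)[CH2:7]1`. To fix names, partner A is `Cl[C:4]1=[CH:9][CH:5]=[CH:6]C1`, which bears C4, C5, C6 and C9, and partner B is `[CH2:7]=[C:1](Cl)C=O`, which bears C1 and C7. From the drawings alone: C4 and C6 are the two ends of the four-carbon chain C4, C9, C5, C6 inside a five-membered ring, and C4 bears a chlorine. In the other molecule C7 is a methylene end, while C1 bears both a chlorine and the aldehyde group. C4-C7 forms and C6-C1 forms. In the drawn product C9-C5 rises to a double bond, C4-C9 drops to a single bond, C5-C6 drops to a single bond, and C7-C1 drops to a single bond. The reacting atoms make a ring of six at the transition state, in the endo arrangement, with the aldehyde carbonyl group s-cis to the reacting double bond beside it.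

Now the forecast. The forecaster reasoned that the ring locks the diene in its reactive arrangement, which should keep the barrier down. It thought the aldehyde group would pull electron density out of the alkene and so help the addition. It expected the dispersion correction to take the barrier down further. On the lengths, the forecaster argued that C1 would be the harder carbon to reach, since it carries two substituents. The forecaster pictured the open methylene C7 as the natural point of attack. It therefore expected the bond from C7 to C4 to be the shorter of the two at the saddle point, and it expected the bond from C6 to C1 to trail. The forecaster judged that both new bonds would still be long and that the ring geometry would still be near that of the reactants, so it expected an early transition state.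

On to the calculation, geometry before energies. The optimised saddle point has a single imaginary frequency of 497i cm-1, and the path has a single stage. For the bond at the methylene end, the structure shows C4-C7 at 2.03 Å at the transition state. The forecast of 2.12 Å for C4-C7 is 0.09 Å longer than the calculated value and counts as a hit. The other new bond comes out with C6-C1 at 2.56 Å. On this second distance, the forecast of 2.52 Å for C6-C1 is 0.04 Å shorter than the calculated value and counts as a hit. For reference, the finished product has C4-C7 at 1.56 Å at the product end of the path and C6-C1 at 1.58 Å.

How far have the bonds come? A convention to note down: the bond orders are of Wiberg's kind, in the IAO basis and the charges are IAO charges, at B3LYP-D3(BJ)/def2-SVP. In these terms C4-C7 has made 49% of its change in bond order at the transition state, and C6-C1 has made 22% of its change in bond order. On average the two forming bonds stand at 35% of their change in bond order. The motion along the imaginary mode is worth writing down too: of the stretching of the two forming bonds in the imaginary mode, C4-C7 makes up 83%. The overall measure is a synchronicity of 0.62 at the transition state. As to where the saddle point sits on the path, the blind forecast that the transition state would be early holds: the saddle point is early.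

A quick look at the orbitals of the separate molecules: the gap from the HOMO of partner B to the LUMO of partner A at B3LYP-D3(BJ)/def2-SVP, 6.7 eV, is larger than the gap from the HOMO of partner A to the LUMO of partner B at B3LYP-D3(BJ)/def2-SVP, 3.6 eV.

Energies come next, and the convention is that barriers are counted from the separated molecules; unless something else is named they are given in electronic energy, in the gas phase, at PBE0-D3(BJ)/def2-SVP//B3LYP-D3(BJ)/def2-SVP. The product side lies at a -38.3 kcal/mol reaction energy in electronic energy between the separate, relaxed molecules of the two sides at PBE0-D3(BJ)/def2-SVP//B3LYP-D3(BJ)/def2-SVP in the gas phase. Splitting the saddle point into its parts, I note 16.4 kcal/mol of electronic energy to distort partner A into its transition-state shape at B3LYP-D3(BJ)/def2-SVP in the gas phase. The other molecule needs 9.9 kcal/mol of electronic energy to distort partner B into its transition-state shape at B3LYP-D3(BJ)/def2-SVP in the gas phase. Against these stands an electronic interaction energy of -20.7 kcal/mol between the two distorted partners at the transition state at B3LYP-D3(BJ)/def2-SVP in the gas phase. At the level of the geometry itself there is a barrier in electronic energy above the separated molecules at B3LYP-D3(BJ)/def2-SVP in the gas phase that comes to 5.5 kcal/mol. The single-point treatment yields a barrier in electronic energy above the separated molecules at PBE0-D3(BJ)/def2-SVP//B3LYP-D3(BJ)/def2-SVP in the gas phase that comes to 3.3 kcal/mol. The blind forecast of 13.0 kcal/mol for the barrier in electronic energy above the separated molecules at PBE0-D3(BJ)/def2-SVP//B3LYP-D3(BJ)/def2-SVP in the gas phase lies 9.7 kcal/mol over the calculated value. With the geometries unchanged, a better level, ωB97M-V/def2-TZVP, gives this step a barrier of 12.1 kcal/mol and a reaction energy of -32.3 kcal/mol.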